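`FC(F)[CH2:8]/[CH:7]=[CH:1]\[CH:2]=[CH:10]/[CH:11]=[CH2:6]>>FC(F)/[CH:8]=[CH:7]/[CH:1]=[CH:2]\[CH:10]=[CH:11]/[CH3:6]`

`C1CC([CH2:8]/[CH:7]=[CH:1]\[CH:2]=[CH:10]/[CH:11]=[CH2:6])C1>>C1CC(/[CH:8]=[CH:7]/[CH:1]=[CH:2]\[CH:10]=[CH:11]/[CH3:6])C1`

Taken from left to right as drawn, the one reaction is a [1,7]-sigmatropic hydrogen shift and so is the other.

The single change between the two structures is one group: the difluoromethyl member carries a difluoromethyl group where the cyclobutyl member carries a cyclobutyl group. The cyclobutyl group is a four-membered carbon ring, attached through one ring carbon. On the left-hand side of each reaction stands an open carbon chain, with C8, C7, C1, C2, C10, C11 and C6 in sequence, H8 on the saturated C8, and C6 as a methylene end. On the right-hand side stands the same chain, with C6 as a methyl end that bears the former H8. The bond changes are the same in both members. H8-C6 forms and H8-C8 breaks. Each of C8-C7, C1-C2 and C10-C11 rises to a double bond; each of C7-C1, C2-C10 and C11-C6 drops to a single bond. The changed group stands directly on C8, an atom whose bonds change, on both sides: on the left-hand side it shares the saturated carbon with H8, and on the right-hand side it stands on a carbon of the C8-C7 double bond. C6 stands at the other end of the chain.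

Only the medium changes; the reaction energies stay electronic and at B3LYP-D3(BJ)/def2-SVP; either member's reaction energy is a difference between the reactant and the product, each at its lowest located minimum: right-hand side less left-hand side; the structures of reactants and products were optimised once, in the gas phase, and both media use them; a difference of 1.0 kcal/mol or less is too close to call; above that, the lower reaction energy is the more negative or less positive one.

In the gas phase the reaction energy of the difluoromethyl member is -0.8 kcal/mol and that of the cyclobutyl member -3.4 kcal/mol; the two differ by 2.6 kcal/mol, with the cyclobutyl member the lower.

The difluoromethyl member has a reaction energy of -1.3 kcal/mol in a conductor-like polarizable continuum model of acetonitrile, the cyclobutyl member one of -3.5 kcal/mol, so that the cyclobutyl member lies 2.2 kcal/mol lower.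

On paper, the cyclobutyl member's reaction forwards and the difluoromethyl member's backwards add up to an exchange, whose energy is the cyclobutyl member's reaction energy less the difluoromethyl member's.

The step from the gas phase to the conductor-like model of acetonitrile changes the reaction energy of the difluoromethyl member by -0.5 kcal/mol and that of the cyclobutyl member by -0.1 kcal/mol; the difference was -2.6 kcal/mol and becomes -2.2 kcal/mol: a change of 0.4 kcal/mol.

From 63 reactions of this class 140 pairs were formed and counted: this change of medium shifts a reaction energy by 0.2 kcal/mol and the difference within a pair by 0.2 kcal/mol, median sizes; in eight pairs out of ten the difference changes by at most 0.6 kcal/mol; ranking is possible in the gas phase for 90 pairs: in the conductor-like model of acetonitrile the ranking comes out the same in 87, opposite in none, too close to call in 3; this pair was itself counted.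

Looking ahead to the next pair of this class, take the difference as it stands in the gas phase and use that value in the conductor-like model of acetonitrile: eight pairs out of ten stay within 0.6 kcal/mol; in 87 of the 90 ranked pairs the lower member stays the same; for a single reaction energy the median shift, 0.2 kcal/mol, is not above the 0.2 kcal/mol by which a difference changes; the accuracy of the continuum model is not what these counts test.

Held against that rule, this pair's difference changes by 0.4 kcal/mol, within the rule's 0.6 kcal/mol; the cyclobutyl member stays the lower member, in the gas phase and in the conductor-like model of acetonitrile.

How often such an estimate holds was counted on some computed cases of the class; for further cases it may hold less often.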